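The bonds to be made and broken are named by the atom labels of the drawn reaction: `C=C[C:4]#[N+:8][O-:1].C[C:7]1=[CH:2]CCCC1=O>>C=C[C:4]1=[N:8][O:1][C@H:2]2CCCC(=O)[C@@:7]12C`. The step drawn here, read from left to right, is a 1,3-dipolar cycloaddition of a nitrile oxide to an alkene. Two bonds form, C4-C7 and O1-C2, and no bond breaks; the other changes lie in bonds that stay between the same atoms. The nitrile oxide `C=C[C:4]#[N+:8][O-:1]` is a chain of three heavy atoms, C4, N8 and O1, with a triple bond between C4 and N8. N8 carries the formal positive charge and O1 the formal negative charge, and N8 is the one neighbour of O1. C4 carries a vinyl group, whose two carbons bear no labels and stand outside the list of bonds that change. The alkene `C[C:7]1=[CH:2]CCCC1=O` is a six-membered carbocycle with one ring double bond, C7-C2, and a ketone carbonyl group in the ring. C7 bears a methyl group and is joined to the carbonyl carbon; C2 bears one hydrogen and is joined to a ring methylene. The two ends of the chain pair with the two alkene carbons as drawn: C4 with the methyl-bearing C7, and O1 with C2. C4-N8 is drawn as a double bond on the product side, and C7-C2 drops to a single bond. N8-O1 is drawn single on both sides. The product `C=C[C:4]1=[N:8][O:1][C@H:2]2CCCC(=O)[C@@:7]12C` holds a new ring of C4, N8, O1, C2 and C7, fused to the carbocycle along C7-C2, and its drawing has no formal charges. C7 now bears four carbon neighbours, and C2 now bears O1, with both drawn as stereocentres. Counted from the separated molecules; in this class two molecules meet at the saddle point; all at B3LYP-D3(BJ)/def2-SVP, geometries and harmonic frequencies too, as ideal gases at 298.15 K and 1 atm each. The Gibbs free energy of activation is the electronic barrier plus the changes in zero-point energy and thermal enthalpy, plus the entropy term, which is minus the temperature times the change in entropy. This reaction's barrier: 6.7 kcal/mol in electronic energy, 20.8 kcal/mol in free energy; the correction is +14.1 kcal/mol. Two molecules become one unit at the saddle point, so free motion turns into vibration: the entropy term alone comes to +13.7 kcal/mol. 1,460 reactions counted for the class: a median correction of +13.2 kcal/mol, four in five between +11.6 kcal/mol and +14.5 kcal/mol; here it lies inside that range. Among these reactions a correction of +13.2 kcal/mol brought the electronic barrier to the one in free energy, within a margin of 1.6 kcal/mol, in at least four cases in five. Here: 6.7 kcal/mol plus 13.2 kcal/mol makes 19.9 kcal/mol, against 20.8 kcal/mol computed: 0.9 kcal/mol apart, inside the margin.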